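Put yourself in the seat of someone who sees only the two drawn molecules and the ring they close. The forecaster thought at once of a three-atom unit adding across a carbon-carbon double bond to give a five-membered ring. The forecaster reasoned that the nitro group would pull electron density out of the alkene. It reasoned that this should make the carbon bearing the methoxy group the spot most open to attack. The forecaster mistook the carbon end of the three-atom unit for its nucleophilic end, which in a nitrile oxide like this one is the oxygen, and so judged that the carbon-carbon bond should develop further than the carbon-oxygen bond. The forecaster assumed that an unhindered three-atom unit and an alkene pushed from one side and pulled from the other would meet with a low barrier. The carbon-carbon contact was expected to be the tighter of the two at the saddle point, and the carbon-oxygen contact was expected to trail with a longer distance. The forecaster argued that a low barrier and an exothermic reaction should place the transition state early, with both new bonds still long.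

Now take the structures themselves. Who is who? In the naming used from here on, partner A is `[CH:8]#[N+:2][O-:9]`, which bears N2, C8 and O9, and partner B is `CO/[CH:4]=[CH:5]/[N+](=O)[O-]`, which bears C4 and C5. The whole change reads `[CH:8]#[N+:2][O-:9].CO/[CH:4]=[CH:5]/[N+](=O)[O-]>>CO[C@@H:4]1[CH:8]=[N:2][O:9][C@H:5]1[N+](=O)[O-]`. As drawn, C8-C4 forms and O9-C5 forms, and the ring of the product holds five atoms. C4 bears the methoxy group and C5 bears the nitro group. The bond C8-N2 drops to a double bond, and C4-C5 drops to a single bond.

How close have the two partners come at the saddle point? Start with the carbon-carbon contact: the optimised structure has C8-C4 at 2.02 Å at the transition state. On that distance, the forecast of 2.15 Å for C8-C4 was 0.13 Å too long, which counts as a hit. What about the oxygen end? There the same structure shows O9-C5 at 2.33 Å. The forecast of 2.45 Å for O9-C5 was 0.12 Å too long, which counts as a hit. For scale, you can set these beside the finished ring, which has C8-C4 at 1.52 Å at the product end of the path and O9-C5 at 1.39 Å.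

Distances are one measure, and bond orders are another. A word on terms: by bond order is meant the Wiberg bond order in the IAO basis, by charge the IAO charge, at B3LYP-D3(BJ)/def2-SVP. In the calculation, C8-C4 has made 42% of its change in bond order at the transition state, and O9-C5 has made 22% of its change in bond order. Which of the two carries the motion over the saddle point? The vibration there has a single imaginary frequency of 509i cm-1, and C8-C4 makes up 80% of the stretching of the two forming bonds in the imaginary mode. You can also ask for one figure covering both bonds: on average the two forming bonds stand at 32% of their change in bond order at the transition state. As to where on the path the saddle point lies, the blind forecast that the transition state would be early holds: this is an early transition state.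

What does it cost to bring each partner into the shape it has at the saddle point? Before any energy, the convention: what follows is enthalpy at ωB97M-V/def2-TZVP on geometries from B3LYP-D3(BJ)/def2-SVP in the gas phase wherever nothing else is named, with each barrier counted from the separated molecules. The analysis of the two fragments finds that the electronic distortion energy of partner B at B3LYP-D3(BJ)/def2-SVP in the gas phase, 9.1 kcal/mol, is smaller than that of partner A, 22.1 kcal/mol. Against that cost stands an electronic interaction energy of -16.2 kcal/mol between the two distorted partners at the transition state at B3LYP-D3(BJ)/def2-SVP in the gas phase.

And where does the path end? The product side comes with a reaction energy in enthalpy between the separate, relaxed molecules of the two sides at ωB97M-V/def2-TZVP//B3LYP-D3(BJ)/def2-SVP in the gas phase that comes to -39.3 kcal/mol.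

That leaves the height of the climb, the quantity you have been waiting for. How high is it? Computed, the approach of the two molecules meets a 19.9 kcal/mol barrier in enthalpy above the separated molecules at ωB97M-V/def2-TZVP//B3LYP-D3(BJ)/def2-SVP in the gas phase. Set against this figure, the blind forecast of 9.0 kcal/mol for the barrier in enthalpy above the separated molecules at ωB97M-V/def2-TZVP//B3LYP-D3(BJ)/def2-SVP in the gas phase was 10.9 kcal/mol too low.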